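Two bonds have to be made in `CC(Cl)=[C:1]=[O:9].CO[C:8](C)=[C:5]=O>>CO[C@@:8]1(C)/[C:1](=C(\C)Cl)[O:9][C:5]1=O`: C8-C1 and C5-O9. Neither of the other changes is an outright break: C8-C5 drops to a single bond, and C1-O9 drops to a single bond. Both partners are ketenes, each a row of three atoms held by two double bonds, carbon to carbon to oxygen. In `CC(Cl)=[C:1]=[O:9]`, C1 is the middle carbon and O9 the oxygen at the end of the row. The other carbon of that row carries a chlorine and a methyl group, and nothing is made or broken there. In `CO[C:8](C)=[C:5]=O`, C5 is the middle carbon and C8 the outer carbon, which carries a methoxy group and a methyl group. The oxygen on C5 stays a carbonyl oxygen throughout.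

Walk round the new connections: C8 reaches C1, C1 keeps O9, O9 reaches C5, and C5 keeps C8. That walk comes back to where it started, so a ring closes. Each ketene brings one of its double bonds into that ring, and each of those double bonds ends up single. The product `CO[C@:8]1(C)[C:5](=O)[O:9]/[C:1]1=C(/C)Cl` is a four-membered lactone, its ring made of three carbons and one oxygen. C5 is now the lactone carbonyl carbon, with O9 on one side and C8 on the other. C8 carries four different groups, the methoxy group, the methyl group, C1 and C5, so it is a stereocentre, and the drawing gives one hand of it. C1 keeps its double bond to the carbon bearing chlorine and methyl, and that double bond now stands outside the ring.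

What does it take to bring these two ketenes to the saddle point on the way to this ring?

Energies are electronic, at B3LYP-D3(BJ)/def2-SVP; the barrier is counted from the complex of the two partners; each number in a solvent rests on single points at the gas-phase geometries and is set against the gas phase; 0.5 kcal/mol or less counts as about the same. The calculation finds a barrier of 17.0 kcal/mol in the gas phase. For acetonitrile, the conductor-like model lowers the barrier by 5.3 kcal/mol; SMD lowers it by 5.6 kcal/mol. For toluene, the conductor-like model lowers the barrier by 2.7 kcal/mol; SMD lowers it by 2.6 kcal/mol. Of the two solvents in the conductor-like model, acetonitrile gives the lower barrier, by 2.6 kcal/mol. By charge is meant the IAO charge. The labelled atoms are C1 and O9 of the chlorine-bearing ketene and C5 and C8 of the methoxy-bearing ketene, and at them C8-C1 and C5-O9 form, and C8-C5 and C1-O9 each drop to a single bond. At the transition state the labelled atoms bear 0.24 e more charge, signs aside, than at the reactant end of the path. Take 100 steps computed alike whose labelled atoms bear over 0.10 e more charge, signs aside, at the transition state: acetonitrile in the conductor-like model lowers the barrier in 64 of them, leaves it about the same in 20 and raises it in 16; this step is among the 64 with the lower barrier; in SMD acetonitrile lowers this step's barrier.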